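Note to self, one step to keep: `Fc1ccc([C:3]#[N+:6][CH2-:5])cc1.C/[CH:7]=[CH:1]\C(F)(F)F>>C[C@@H:7]1[C:3](c2ccc(F)cc2)=[N:6][CH2:5][C@@H:1]1C(F)(F)F`.

The forecaster thought straight away of C5, reading it as a carbanion-like end that should carry the largest lobe of a high-lying filled orbital, probably mistakenly, since in a nitrile ylide that lobe usually lies on the nitrile carbon, here C3.

As drawn, from left to right, this step is a 1,3-dipolar cycloaddition of a nitrile ylide to an alkene. Partner A is `[CH2-:5][N+:6]#[C:3]c1ccc(F)cc1`, which bears C3, C5 and N6, and partner B is `C/[CH:7]=[CH:1]\C(F)(F)F`, which bears C1 and C7.

Reading the drawing before anything else: N6 carries the formal plus and sits between C3 and C5, C5 carries the formal minus, and C3 bears the fluorinated aryl ring. On the alkene, C7 bears the methyl group and C1 bears the trifluoromethyl group, and the alkene is drawn cis. The bonds that form are C3-C7 and C5-C1, and C7-C1 drops to a single bond. The product as drawn holds a five-membered ring with one nitrogen in it. Going round that ring by label gives C3, C7, C1, C5 and N6. C3 keeps its aryl ring and ends doubly bonded to N6, while C5 stays a methylene group, now inside the ring.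

The forecaster reasoned that the aryl ring would spread charge at C3 and make that carbon less nucleophilic. It reasoned that the trifluoromethyl group would drain the alkene and lower its empty orbital. The forecaster concluded that the contact between C5 and the alkene should drive the whole event. The forecaster judged the activation of the alkene to be limited, because the trifluoromethyl group was thought to work inductively and the methyl group on C7 was thought to push the other way. That balance should fix the height of the barrier, and the forecaster reasoned toward it from the complex of the two partners. The forecaster expected an exothermic closure, and it reasoned that such a closure should reach its transition state early. The forecaster argued that C5 should be the nucleophilic end and that C1 should be the more electrophilic alkene carbon, probably mistakenly on both counts, since the nucleophilic end of such an ylide is usually the nitrile carbon, C3, and a trifluoromethyl group tends to make the far carbon, C7, the more electrophilic one. It expected C3 to need bending and rehybridizing before it could bond well. The forecaster concluded that C5-C1 should be the shorter forming bond at the transition state and that C3-C7 should be the longer one.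

Three things to check from here: how high the climb is, how long the two forming bonds are at the saddle point, and where on the path that saddle point sits.

Now the calculation. Energies are given in electronic energy at ωB97M-V/def2-TZVP//B3LYP-D3(BJ)/def2-SVP in the gas phase and a barrier is counted from the complex of the two partners, unless something else is named. The frontier orbitals make a sensible place to start. For partner A the calculation has the HOMO of partner A at -5.5 eV at B3LYP-D3(BJ)/def2-SVP and the LUMO of partner A at -1.6 eV at B3LYP-D3(BJ)/def2-SVP. Partner B comes with the HOMO of partner B at -7.8 eV at B3LYP-D3(BJ)/def2-SVP and the LUMO of partner B at -0.7 eV at B3LYP-D3(BJ)/def2-SVP. The gap from the HOMO of partner B to the LUMO of partner A at B3LYP-D3(BJ)/def2-SVP, 6.2 eV, is larger than the gap from the HOMO of partner A to the LUMO of partner B at B3LYP-D3(BJ)/def2-SVP, 4.8 eV.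

Then the height of the climb. One set of structures, the saddle point and the minima on both sides as optimised at B3LYP-D3(BJ)/def2-SVP, gives a barrier in electronic energy above the complex of the two partners in the gas phase of 5.4 kcal/mol at B3LYP-D3(BJ)/def2-SVP, 7.5 kcal/mol at B3LYP/6-31G(d), 6.4 kcal/mol at B3LYP-D3(BJ)/def2-TZVP, 7.9 kcal/mol at ωB97X-D/6-311+G(d,p) and 7.2 kcal/mol at ωB97M-V/def2-TZVP. The blind forecast of 10.0 kcal/mol for the barrier in electronic energy above the complex of the two partners at ωB97M-V/def2-TZVP//B3LYP-D3(BJ)/def2-SVP in the gas phase turned out 2.8 kcal/mol too high. Past the saddle point comes a reaction energy of -75.0 kcal/mol in electronic energy between the minima at the two ends of the path at ωB97M-V/def2-TZVP//B3LYP-D3(BJ)/def2-SVP in the gas phase.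

Next, the shape of the path itself. The path has a single stage, and its saddle point carries a single imaginary frequency of 257i cm-1. Along the path C3-C7 and C5-C1 change together.

I want the geometry of that saddle point on record, one forming bond at a time. The optimised structure has a C3-C7 distance of 2.39 Å at the transition state. The forecast of 2.60 Å for C3-C7 turned out 0.21 Å too long. On the methylene side, the structure has a C5-C1 distance of 2.57 Å. The forecast of 2.30 Å for C5-C1 turned out 0.27 Å too short. For scale, the calculation has a C3-C7 distance of 1.53 Å at the product end of the path and a C5-C1 distance of 1.55 Å.

Bond orders are the last thing to write down: the bond orders are of Wiberg's kind, in the IAO basis and the charges are IAO charges, at B3LYP-D3(BJ)/def2-SVP. The saddle point has a C3-C7 bond order of 0.25 at the transition state and a C5-C1 bond order of 0.19. Two further bonds belong in these notes, with a C7-C1 bond order of 1.64 and a C5-N6 bond order of 1.50. C3-C7 has covered 25% of the way to its product bond order, and C5-C1 has covered 20% of the way to its product bond order. The two forming bonds have made 22% of their change in bond order on average. The same structure carries a synchronicity of 0.89 at the transition state.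

Where does this leave the saddle point on the path? The blind forecast that the transition state would be early holds: this is an early transition state.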